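`O=[N+]([O-])/[CH:4]=[CH:6]/[CH:3]=[CH2:8].C1CC1[CH:9]=[O:2]>>O=[N+]([O-])[C@@H:4]1[CH:6]=[CH:3][CH2:8][O:2][C@@H:9]1C1CC1`

Two bonds form when the nitro-substituted butadiene meets cyclopropanecarbaldehyde: C4-C9 forms and C8-O2 forms. As drawn, the diene carries its nitro group on one terminal carbon, and the aldehyde carries a cyclopropyl ring on its carbonyl carbon. The product is a six-membered ring holding one oxygen and one double bond.

For the nitrodiene and the aldehyde, the reactant end of the path is one complex in which the two partners lie side by side.

The Wiberg bond orders (IAO basis, at B3LYP-D3(BJ)/def2-SVP) of the bonds that change, each at the reactant end of the path, at the transition state and at the product end: C4-C9 0.00, 0.37, 0.94; C8-O2 0.01, 0.45, 0.97; C6-C3 1.11, 1.49, 1.91; C4-C6 1.77, 1.35, 1.01; C3-C8 1.88, 1.37, 1.02; C9-O2 1.85, 1.42, 0.95.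

A synchronicity of 1 would mean that the bonds that form or break (C4-C9 and C8-O2) have all gone through the same share of their change in bond order at the transition state; it is 0.93, and the bonds that only change their order are not counted in it.

C8-O2 joins the carbonyl oxygen to the unsubstituted methylene end of the diene, and C8-O2 makes up 54% of the stretching of the two forming bonds in the transition state's imaginary mode (545i cm-1): the largest share.

Again reactant end, transition state, product end of the path: the labelled atoms' IAO charges, at B3LYP-D3(BJ)/def2-SVP, in e: C4 -0.10, -0.14, -0.07; C6 -0.09, -0.09, -0.16; C3 -0.14, -0.19, -0.15; C8 -0.25, -0.09, -0.04; C9 0.27, 0.19, 0.10; O2 -0.41, -0.41, -0.39.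

C8 is that methylene carbon, the diene terminus remote from the nitro group, with two hydrogens and C3 as its only carbon neighbour in the starting diene. In the calculation, among the labelled atoms C8 has become more positive by 0.16 e on the way to the transition state, more than any other.

Of the whole shift in charge on the labelled atoms about half lies before the transition state.

In the product C8 sits between the ring oxygen O2 and the alkene carbon C3.

The Wiberg orders of an atom's own changing bonds, summed at the reactant end of the path, then at the transition state, then at the product end: C8 (C8-O2 and C3-C8): 1.89, 1.82, 1.99, with a value at the transition state that is neither its lowest nor its highest by as much as 0.10.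

The reacting atoms of the diene and the carbonyl group form a ring of six atoms at the endo transition state, and the calculation finds a barrier in electronic energy above the separated molecules at ωB97M-V/def2-TZVP//B3LYP-D3(BJ)/def2-SVP in the gas phase that comes to 25.5 kcal/mol.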